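Start with the groups around the reacting atoms in this step: `CCC[C@H:6]([C:7](C)=[O:9])[SiH:3](C)C>>CCC/[CH:6]=[C:7](/C)[O:9][SiH:3](C)C`. The step drawn here, read from left to right, is a 1,3-shift of a silyl group from carbon to oxygen. What do you have on the left? A ketone: C7 carries a methyl group, the double bond to O9, and C6 as its neighbour. C6 is a stereocentre as drawn, with four different partners: a propyl chain, one hydrogen, the carbonyl carbon C7 and the silicon atom Si3. And Si3? It bears two methyl groups and one hydrogen. What do you have on the right? A silyl enol ether: O9 now links Si3 to C7, and the dimethylsilyl group sits on oxygen. Which bond is new? Si3-O9 forms. Which bond is gone? Si3-C6 breaks. Between the carbon and the oxygen of the old ketone, C6-C7 rises to a double bond and C7-O9 drops to a single bond. C6 now carries only the propyl chain, one hydrogen and C7, and it is a stereocentre no longer. The new double bond is drawn with a defined geometry, the propyl chain on C6 and the methyl group on C7 standing on opposite sides. Reaction energies are differences between the reactant and the product, each at its lowest located minimum; the geometries come from B3LYP-D3(BJ)/def2-SVP and stay the same at both levels; all energies are electronic energies in the gas phase. The reaction energy of this step is -8.8 kcal/mol at B3LYP-D3(BJ)/def2-SVP, -11.1 kcal/mol at B3LYP-D3(BJ)/def2-TZVP; the shift is -2.3 kcal/mol. Over 203 counted steps of this class, the shift has a median of -2.5 kcal/mol, eight of ten from -3.3 kcal/mol to -1.8 kcal/mol; this step is among those counted and lies inside that span. On a further step of the class, the class's rule gives its reaction energy at B3LYP-D3(BJ)/def2-TZVP as the one at B3LYP-D3(BJ)/def2-SVP less 2.5 kcal/mol; the margin is 0.8 kcal/mol, that span's farthest reach from its median; such a margin covers the move from one level to the other and says nothing of the error left at the second. On this step: -8.8 kcal/mol less 2.5 kcal/mol gives -11.3 kcal/mol; the value computed at B3LYP-D3(BJ)/def2-TZVP is -11.1 kcal/mol, 0.2 kcal/mol away, inside the margin.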